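In `CC(=O)[C:9]1=[CH:3][CH:4]=[CH:6][C:2](C)(C)[S:8]1>>CC(=O)[C:9](/[CH:3]=[CH:4]\[CH:6]=[C:2](C)C)=[S:8]`, S8-C2 has to break, and no pair of atoms that starts apart has to be joined. The step drawn here, read from left to right, is a six-electron ring opening of a 2H-thiopyran, in which the bond from sulfur to the saturated ring carbon breaks, to an open-chain thiocarbonyl compound with a cis middle double bond. The reactant is a six-membered ring of S8, C2, C6, C4, C3 and C9. C9 is bonded to S8 and carries an acetyl group, which stands outside the ring. C9 is drawn double to C3 and C4 is drawn double to C6, with the single bond C3-C4 between these two double bonds. C3, C4 and C6 each bear one hydrogen. C2 is the saturated ring carbon: it bears two methyl groups and no hydrogen, and single bonds join it to S8 and C6. S8 is bonded to C2 and C9 alone, and the drawing has no formal charges. In the open chain, S8-C9 rises to a double bond, and C9 bears the thiocarbonyl sulfur beside the acetyl group. C3-C9 drops to a single bond. C4-C3 rises to a double bond, the cis one of the chain. C6-C4 drops to a single bond. C2-C6 rises to a double bond, and C2 is the chain's end carbon, bearing its two methyl groups. Both barriers count from the reactant at its lowest located minimum, at B3LYP-D3(BJ)/def2-SVP, with geometries and harmonic frequencies of that level, as an ideal gas at 298.15 K and 1 atm; in this class one molecule passes through the saddle point. From electronic to Gibbs free energy a barrier adds three changes: zero-point energy, thermal enthalpy, and entropy times minus the temperature. This step's correction, -1.7 kcal/mol, is the barrier in free energy, 21.9 kcal/mol, less the electronic barrier, 23.6 kcal/mol. By itself the entropy term is -0.5 kcal/mol: on one molecule's way to the saddle point, translation and nearly all rotation stay as they were. 290 steps of the class are counted: their median correction is -1.6 kcal/mol, and four of five run from -2.0 kcal/mol to -1.2 kcal/mol; this step's correction lies inside that range. An estimate for a further step of the class: its electronic barrier with 1.6 kcal/mol taken off, give or take 0.4 kcal/mol; at least four counted steps in five bear that out. Here: 22.0 kcal/mol with the median correction, 21.9 kcal/mol by the calculation: 0.1 kcal/mol apart, inside the margin. On the same geometries the more reliable ωB97M-V/def2-TZVP gives this step an electronic barrier of 31.4 kcal/mol.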